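What does the forecaster see first in `c1c(nc(C)s1)C#Cc1cnc([CH:3]=[CH2:2])cc1.[CH2:7][N:8](C)C>>C[N:8]([CH2:7][CH2:2][CH:3]c1ncc(cc1)C#Cc1csc(C)n1)C`? It reasoned that the carbon radical at C7 would attack the open terminal carbon C2 and that the unpaired electron would move onto C3. The drawing shows an addition of a carbon radical at the unsubstituted end of a vinyl arene. Read the drawing with me for a moment: C7 is bonded to N8, C3 is joined to the pyridine ring, and no bond is drawn breaking.

How easy should this attack be? The forecaster argued that the nitrogen lone pair beside C7 would make this a pronounced nucleophilic radical. It reasoned that the electron-poor pyridine position would suit the vinyl group as an acceptor, and that the alkynyl thiazole arm would lower the acceptor orbital further. Charge transfer from the amine fragment to the alkene should work together with delocalisation of the new radical, and the two effects should leave a low electronic barrier. What about free energy, then? The forecaster reasoned that the soft modes of the weakly bound pair would stiffen at the transition state and add to that barrier.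

Now ask yourself where the transition state should sit. The forecaster reasoned that the step should be strongly exothermic because a strong sigma bond would replace a pi bond and no bond would break. It concluded that such a step with a low barrier should have an early transition state, and that C2-C7 should be long there.

So you have the reasoning; now let us turn to the calculation. The scale is gas-phase free energy (low modes treated after Grimme, at 298 K and 1 atm), from the partners' complex. The origin of energies and structures is OrbMol v2, a neural network potential.

How high is the climb? The calculation finds a barrier of 4.5 kcal/mol. The blind forecast of 6.0 kcal/mol for the barrier proved 1.5 kcal/mol too high. Next comes a -20.4 kcal/mol reaction energy from the first minimum to the last. The barrier starts from a single arrangement and conformer of the partners, and a lower one may exist.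

What do the bonds look like? Take the vinyl link, where you have C2-C3 of length 1.33 Å at the reactant end, C2-C3 at 1.35 Å in the transition state and C2-C3 at 1.48 Å at the end of the path. On the amine side, the computed structures have an N8-C7 distance of 1.38 Å at the path's start, N8-C7 at 1.36 Å in the transition structure and N8-C7 at 1.45 Å at the path's end. And the new bond? It appears with a C2-C7 length of 1.55 Å at the product end, and the saddle point of the step has C2-C7 of length 2.42 Å at the saddle point. The guess of 2.35 Å for C2-C7 turned out 0.07 Å too short. The potential imitates ωB97M-V with def2-TZVPD.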